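`CC[C:8](C)=[N+:2]=[N-:3].C[C:6]#[C:4]CO`

I start from the drawing. One partner is common to both reactions: `CC[C:8](C)=[N+:2]=[N-:3]`. Its carbon, C8, carries a methyl and an ethyl group and is bonded to N2, and N3 is the terminal nitrogen. The other partner is an alkyne with the triple bond between C4 and C6. C6 carries a methyl group in both reactions. C4 carries the group that varies: hydroxymethyl in `C[C:6]#[C:4]CO` and trifluoromethyl in `C[C:6]#[C:4]C(F)(F)F`.

Now the bonds. C8-C4 forms and N3-C6 forms. C8-N2 drops to a single bond. C4-C6 ends as a double bond. A ring of five atoms closes, with the varied group on it. That group sits directly on C4, an atom that gains a bond, and next to C6, which gains one too.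

I have three questions. What does the swap do to the barrier? Does it touch C8-C4 alone, or N3-C6 as well? Where does each reaction end?

I take the barrier now. The level is ωB97M-V/def2-TZVP//B3LYP-D3(BJ)/def2-SVP in the gas phase and the energies are given in electronic energy, unless something else is named; a barrier is counted from the complex of the two partners. In the calculation, from the trifluoromethyl member to the hydroxymethyl member the barrier in electronic energy above the complex of the two partners at ωB97M-V/def2-TZVP//B3LYP-D3(BJ)/def2-SVP in the gas phase goes up by 3.7 kcal/mol, from 13.1 kcal/mol to 16.8 kcal/mol.

Next I go to the two transition states. I fix my term for progress: by bond order is meant the Wiberg bond order in the IAO basis, at B3LYP-D3(BJ)/def2-SVP. Where on the path do they sit? As computed, the transition state is early in both members.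

I ask about C8-C4 now, the new bond on the carbon that bears the varied group. How long is it? In the optimised structures, C8-C4 at the transition state of the hydroxymethyl member, 2.32 Å, is shorter than that bond at the transition state of the trifluoromethyl member, 2.36 Å.

Then N3-C6, the new bond on the neighbouring carbon. I write down both distances for each member. The hydroxymethyl member shows lengths of 2.32 Å for C8-C4 and 2.30 Å for N3-C6 at the transition state of the hydroxymethyl member. The trifluoromethyl member shows lengths of 2.36 Å for C8-C4 and 2.31 Å for N3-C6 at the transition state of the trifluoromethyl member. And how far has each new bond come? In the calculation, the two members are about the same in the N3-C6 distance, the share of its change in bond order that C8-C4 has made and the share of its change in bond order that N3-C6 has made, all at the transition state.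

That leaves the end of the path, with the ring closed in both reactions. Here the computed result is plain: the reaction energy in electronic energy between the minima at the two ends of the path at ωB97M-V/def2-TZVP//B3LYP-D3(BJ)/def2-SVP in the gas phase for the trifluoromethyl member, -58.2 kcal/mol, is lower than that for the hydroxymethyl member, -56.0 kcal/mol.

One question remains. How much of the barrier picture hangs on the method? I look at the barriers once more. The hydroxymethyl member has a barrier for the hydroxymethyl member of 15.4 kcal/mol in electronic energy above the complex of the two partners at B3LYP-D3(BJ)/def2-SVP in the gas phase. The trifluoromethyl member has a barrier for the trifluoromethyl member of 11.6 kcal/mol in electronic energy above the complex of the two partners at B3LYP-D3(BJ)/def2-SVP in the gas phase.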